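Let us start with what the forecaster could see, and what not. It could see the two drawn structures, the reactant `CC(O)(CO)C(N)C(=O)O` and the product `CC(=O)C(N)C(O)(O)CO`, and it was told which bonds change, at which level and in which medium. It saw no energy, no length and no bond order.

Read the structures yourself. With labels, the step is `C[C:6](C(N)[C:1](O)=[O:9])([OH:8])[CH2:5]O>>C[C:6](C(N)[C:1](O)([OH:9])[CH2:5]O)=[O:8]`. C6 is a tertiary alcohol carbon: it bears a methyl group, the hydroxyl oxygen O8 with its hydrogen H8, the hydroxymethyl carbon C5, and the carbon that holds the amino group. That same amino-bearing carbon is joined to the carboxyl carbon C1, whose carbonyl oxygen is O9. What has to happen? The bond C6-C5 breaks and the bond C5-C1 forms, so the hydroxymethyl group moves from one carbon to the other. The bond O8-H8 breaks and the bond O9-H8 forms, so the hydrogen changes oxygen. On paper C6-O8 rises to a double bond and C1-O9 drops to a single bond. How many atoms take part? Count C5, C6, O8, H8, O9 and C1: a ring of six atoms.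

Now the forecast. The forecaster reasoned that the migrating carbon carries only a hydroxyl group, so that it would have nothing to steady the partial negative charge while it is detached. The forecaster judged the carboxyl carbon to be a poor partner for the incoming carbon. Both features, it reasoned, should push the barrier up. As for the position of the transition state, the forecaster thought that bond breaking and bond making across a cyclic array would go hand in hand, and it expected this to keep the saddle point near the middle. For the two carbon-carbon distances, the forecaster expected the breaking bond to be stretched and the forming bond to be a little shorter than the breaking one.

What does the calculation give for the geometry? The breaking bond starts with C6-C5 measuring 1.56 Å at the reactant end of the path. The saddle point then has lengths of 2.10 Å for C5-C1 and 1.42 Å for O9-H8 and 2.39 Å for C6-C5 and 1.07 Å for O8-H8 at the transition state. For the new carbon-carbon bond, the end of the journey is C5-C1 measuring 1.53 Å at the product end of the path.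

How far has each bond come? A convention is needed for that: charges are IAO charges and bond orders are Wiberg bond orders in the IAO basis, at B3LYP-D3(BJ)/def2-SVP. By the calculation, C6-C5 has made 74% of its change in bond order at the transition state, and C5-C1 has made 46% of its change in bond order. For the hydrogen, O8-H8 has made 30% of its change in bond order, and O9-H8 has made 35% of its change in bond order. On the breaking pair, the bond order of C6-C5 at the transition state, 0.25, is smaller than that of O8-H8, 0.59. As for the sequence, along the path O8-H8 lags behind C6-C5, and along the path the bonds change in one stage. What about the migrating carbon, whose charge the forecaster worried about? The calculation gives C5 with a charge of -0.05 e at the reactant end of the path and C5 with a charge of -0.19 e at the transition state.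

Now you need energies, and again a convention comes along: what follows is electronic energy at ωB97M-V/def2-TZVP on geometries from B3LYP-D3(BJ)/def2-SVP in the gas phase wherever nothing else is named, with each barrier counted from the minimum at the reactant end of the path. How high is the climb? The calculation gives a barrier of 73.9 kcal/mol in electronic energy above the minimum at the reactant end of the path at ωB97M-V/def2-TZVP//B3LYP-D3(BJ)/def2-SVP in the gas phase. And where does the path end? The calculation gives a reaction energy of 10.5 kcal/mol in electronic energy between the minima at the two ends of the path at ωB97M-V/def2-TZVP//B3LYP-D3(BJ)/def2-SVP in the gas phase.

That leaves the verdicts, item by item. On the barrier: the blind forecast of 52.0 kcal/mol for the barrier in electronic energy above the minimum at the reactant end of the path at ωB97M-V/def2-TZVP//B3LYP-D3(BJ)/def2-SVP in the gas phase came out 21.9 kcal/mol too low. On the position of the saddle point: the blind forecast that the transition state would be central holds: the transition state is central. On the forming carbon-carbon bond: the blind forecast of 2.15 Å for C5-C1 at the transition state came out 0.05 Å too long, which counts as a hit. On the breaking carbon-carbon bond: the forecast of 2.20 Å for C6-C5 came out 0.19 Å too short.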